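`C[C:11]1=[N:6][CH:12]=[C:5](C)C(=O)C1>>C[C:11]12CC(=O)[C:5]1(C)[CH:12]=[N:6]2` is the first reaction of this discussion, and `C[CH-:4]/[NH+:9]=[N:7]/[CH:3](C)C>>C[CH2:4][NH:9][N:7]=[C:3](C)C` is the second. Both are read as drawn, and the labels mark the atoms whose bonds change.

The first reaction starts from a ring of six atoms, five of them carbon and one nitrogen. Walking round the ring one meets a carbon with a methyl group, the nitrogen, a carbon with a hydrogen, a carbon with a second methyl group, a ketone carbon and a methylene group, and the methylene group is bonded back to the carbon where the walk began. In the labels, the methyl-bearing carbon next to the nitrogen is C11, the nitrogen is N6, the carbon with the hydrogen is C12, and the methyl-bearing carbon next to the ketone is C5. C11-N6 is drawn as a double bond, C12-N6 as a single bond and C5-C12 as a double bond, so the two double bonds lie in a row of four atoms. C11 and C5 stand at the two ends of that row, opposite each other in the ring, three bonds apart counted either way round. Across the ring, C11-C5 forms. C5-C12 drops to a single bond, C11-N6 drops to a single bond, and C12-N6 rises to a double bond. None of the drawn bonds breaks: the ring stays connected through all its bonds, and the new bond divides it. The product therefore holds two rings of four atoms that share one bond. One of these rings carries the ketone and the methylene group, the other the carbon-nitrogen double bond. The shared bond is C11-C5. C11 and C5 each hold a methyl group and three bonds to ring atoms, with no hydrogen on either. Every hydrogen of the reactant stays on the atom that carried it, and the ketone is drawn the same on both sides.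

Each barrier is counted from the minimum at the reactant end of the path; all stand at ωB97M-V/def2-TZVP on geometries from B3LYP-D3(BJ)/def2-SVP in the gas phase. A frequency calculation at B3LYP-D3(BJ)/def2-SVP gives the zero-point and thermal terms; the temperature is 298.15 K. For the first reaction, in kcal/mol: 54.2 in electronic energy, 53.0 with zero-point energy, 52.6 as an enthalpy, 53.9 as a free energy (harmonic, 1 atm), 53.5 as a free energy (low modes after Grimme, 1 M).

The second reaction starts from an open chain with two formal charges. A methyl group sits on C4, which bears one hydrogen and the negative charge; C4 is bonded to N9, which bears one hydrogen and the positive charge; N9 is double-bonded to N7; and N7 is bonded to C3, the carbon of an isopropyl group that holds two methyl groups and the hydrogen H3. C3 and C4 stand at the two ends of a row of four atoms, three bonds apart, with the two nitrogens between them. C3-H3 breaks and C4-H3 forms, and H3 passes from one end of the row to the other. C3-N7 rises to a double bond. The two nitrogens, drawn with a double bond at the start, are joined by a single bond in the product, and N9 keeps its hydrogen. The formal charges on C4 and N9 are gone from the drawing of the product. What stands at the end is an ethyl group on N9 and, on N7, a carbon with two methyl groups joined by a double bond. No ring is drawn on either side.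

From electronic energy to free energy, the second reaction's barrier in kcal/mol reads 54.9 (electronic energy), 51.9 (zero-point energy added), 51.3 (enthalpy), 53.1 (free energy, harmonic, 1 atm), 52.7 (free energy, low modes after Grimme, 1 M). From 1 atm to 1 M neither free-energy barrier moves: in each reaction one species becomes one saddle point. Apart from the standard state, the last step moves the first reaction's barrier by about -0.3 and the second's by about -0.5 kcal/mol: the low modes' treatment after Grimme.

Both drawings hold a row of four atoms whose two ends take part in the change. The ring closure's row runs through C11, N6, C12 and C5, with one nitrogen inside it, and a new bond joins its ends. The hydrogen shift's row runs through C3, N7, N9 and C4, with two nitrogens inside it, and its ends pass a hydrogen from one to the other. Much else sets the two apart. The reactant of the ring closure is an uncharged ring with a ketone; the reactant of the hydrogen shift is an open chain with formal charges and no oxygen. The ring closure ends with two rings of four atoms, the hydrogen shift with no ring at all. Hydrogens in the ring closure sit on the two methyl groups, the methylene group and C12, and none of them lies on a bond that changes. Hydrogens in the hydrogen shift sit on the three methyl groups, C4, N9 and C3.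

With the ring closure and the hydrogen shift side by side, in the second reaction a hydrogen is among the atoms whose bonds form or break, in the first reaction none is; both start from one molecule and end as one; the two are paired because their electronic barriers lie within 5.0 kcal/mol, their heavy atoms within three, they share no molecule and are not of one class. In electronic energy and in free energy (low modes after Grimme, 1 M) alike the two barriers lie within 1.0 kcal/mol of each other. Step by step, the first reaction's barrier less the second's changes by +1.8 with zero-point energy, by +0.2 on the way to enthalpy, by -0.5 on the way to free energy and by 0.0 kcal/mol in the last step: together +1.5 kcal/mol, from -0.7 kcal/mol in electronic energy to +0.8 kcal/mol in free energy (low modes after Grimme, 1 M); a plus raises the first reaction's barrier against the second's. Of the four steps zero-point energy moves the gap most; that step leads in 74 of every 100 pairs of this kind (a hydrogen at the changing bonds in one reaction alone; both from one molecule to one) chosen as this one is, computed alike, in which one step leads at all. With zero-point energy the second reaction's barrier changes by -3.0 and the first reaction's by -1.2 kcal/mol: the lower step is the second reaction's.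

C3-H3 breaks in the second reaction, and in the drawing it sits on the isopropyl carbon bonded to N7, at the opposite end of the row from C4. As drawn, the first reaction starts with nine bonds to hydrogen, the second with twelve. Above 2,500 cm-1 the first reaction has nine modes in the reactant and nine at the saddle point, the second twelve and eleven; in both the first count equals the number of bonds to hydrogen atoms; in the second reaction one bond to hydrogen breaks, C3-H3, and one such mode is missing at the saddle point; in the first reaction none breaks and none is missing. The first reaction's zero-point step has 0.0 from the modes above 2,500 cm-1 and -1.2 kcal/mol from all other modes together, the second's -4.0 and +1.0 kcal/mol: the part of the modes above 2,500 cm-1 is the lower in the second reaction. As in 79 of 100 pairs of this kind, the reaction with a hydrogen among the atoms whose bonds form or break has the lower zero-point step; this share is counted over all pairs of the kind, and asks only which zero-point step is the lower. Stretches of bonds to hydrogen make up the modes above 2,500 cm-1; the second reaction's saddle point has one such stretch fewer than the reactant, that of the bond to hydrogen that breaks, and that stretch's zero-point energy comes off the barrier; all other modes together close again 2.2 kcal/mol of the gap of 4.0 kcal/mol that the modes above 2,500 cm-1 put between the two zero-point steps.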